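`N#C[C:3]1(C#N)[CH2:1][N:8]1c1cc(F)cc(F)c1`

The bonds at issue are C3-C1 and N8-C1, in the step `N#C[C:3]1(C#N)[CH2:1][N:8]1c1cc(F)cc(F)c1>>N#C[C-:3](C#N)[N+:8](c1cc(F)cc(F)c1)=[CH2:1]`. C3-C1 breaks, and N8-C1 rises to a double bond. In the reactant, C3, C1 and N8 form a three-membered ring: C3 bears two cyano groups, C1 is a methylene carbon, and N8 bears a phenyl ring with two fluorine atoms. The third ring bond, the one between the nitrogen and the dicyano carbon, stays in place. On the product side, N8 carries a formal positive charge and C3 a formal negative charge.

As drawn, from left to right, this step is a ring opening of an aziridine to an azomethine ylide.

The saddle point and the minima on both sides were optimised at B3LYP-D3(BJ)/def2-SVP. The two other levels, M06-2X/6-31G(d) and PBE0-D3(BJ)/def2-SVP, are single points on those geometries. Three questions are open. How high is the barrier of this step at each level? By how much does each single point shift it from the value at the geometry's own level? And where does each level place the product side relative to the reactant?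

Throughout, energies are given in electronic energy at B3LYP-D3(BJ)/def2-SVP in the gas phase, unless something else is named, and a barrier is counted from the reactant at its lowest located minimum.

The shifts come before the barriers. Set against B3LYP-D3(BJ)/def2-SVP, M06-2X/6-31G(d)//B3LYP-D3(BJ)/def2-SVP raises the barrier, counted from the reactant at its lowest located minimum, by 9.0 kcal/mol, both in electronic energy in the gas phase. The second single point takes its turn. Set against B3LYP-D3(BJ)/def2-SVP, PBE0-D3(BJ)/def2-SVP//B3LYP-D3(BJ)/def2-SVP raises the barrier, counted from the reactant at its lowest located minimum, by 3.7 kcal/mol, both in electronic energy in the gas phase.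

Now the barriers themselves, level by level. With the saddle point and the minima on both sides kept as optimised at B3LYP-D3(BJ)/def2-SVP, the barrier in electronic energy above the reactant at its lowest located minimum in the gas phase comes to 24.9 kcal/mol at B3LYP-D3(BJ)/def2-SVP, 33.9 kcal/mol at M06-2X/6-31G(d) and 28.6 kcal/mol at PBE0-D3(BJ)/def2-SVP.

The last question concerns the two ends of the step, the closed ring on one side and the open form with its two formal charges on the other. The calculation arrives at a reaction energy in electronic energy between the separate, relaxed molecules of the two sides at B3LYP-D3(BJ)/def2-SVP in the gas phase that comes to 0.4 kcal/mol. The first single point yields a reaction energy in electronic energy between the separate, relaxed molecules of the two sides at M06-2X/6-31G(d)//B3LYP-D3(BJ)/def2-SVP in the gas phase that comes to 9.8 kcal/mol. The second single point yields a reaction energy in electronic energy between the separate, relaxed molecules of the two sides at PBE0-D3(BJ)/def2-SVP//B3LYP-D3(BJ)/def2-SVP in the gas phase that comes to 5.4 kcal/mol.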